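`OC[C@@H:6]1[O:2][CH2:3]1`

A hydroxymethyl group sits on C6 of the epoxide `OC[C@H:6]1[CH2:3][O:2]1`, next to the ring carbon C3, and the third ring atom is O2. The step as drawn is `OC[C@@H:6]1[O:2][CH2:3]1>>OC[CH2:6][O+:2]=[CH-:3]`. A class means here the same pattern of bonds that form, break or change their order, between the same elements; its members are steps of two public data sets, computed anew.

The reactant has a three-membered ring of two carbons and one oxygen, and its two ring carbons are joined directly to each other by C6-C3. Beyond its two ring bonds, C6 bears the hydroxymethyl group and one hydrogen. C3 bears two hydrogens, of which the one that moves is called H3; the other stays on C3 as drawn. The carbon and the oxygen of the hydroxymethyl group carry no label and keep their bonds in both structures. The reactant is drawn with no formal charges.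

Between the two structures, C6-C3 breaks, so the ring opens, and O2 stays bonded to both carbons. C3-H3 breaks and C6-H3 forms in the same step, which carries H3 from C3 to C6. C3-O2 rises to a double bond. At the saddle point, three of the four named atoms form a ring, and a bond that changes lies outside it. In the open-chain product, O2 carries a formal positive charge, C3 carries a formal negative charge and one hydrogen, and C6 carries two hydrogens.

Gas phase, electronic energies, barriers from the minimum at the reactant end of the path; the geometries come from B3LYP-D3(BJ)/def2-SVP. 80.3 kcal/mol at M06-2X/def2-TZVP, 78.6 kcal/mol at ωB97M-V/def2-TZVP: this step's barrier moves by -1.7 kcal/mol between the two. Eight of ten of the 223 steps of its class computed alike show a move between -2.2 kcal/mol and -0.2 kcal/mol, with a median of -0.8 kcal/mol: this step lies inside that span. The barrier at M06-2X/def2-TZVP with the class's median added came within 1.4 kcal/mol of the barrier at ωB97M-V/def2-TZVP in eight of ten or more of these steps: allow for as much on a next step of the class. For this step too the sum came within the allowance: 79.5 kcal/mol, 0.9 kcal/mol from its barrier at ωB97M-V/def2-TZVP; with nothing added the two barriers lie 1.7 kcal/mol apart; this step is itself among the 223 steps counted.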